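`c1ccc([N+:4](=[CH2:2])[O-:3])cc1.N#C[C:7]#[C:6]C#N`

The bonds change within a ring of five atoms: C2, N4 and O3 from `[CH2:2]=[N+:4]([O-:3])c1ccccc1`, and C6 and C7 from `N#C[C:7]#[C:6]C#N`. In the first molecule N4 carries the phenyl group, a formal positive charge and a double bond to the methylene carbon C2, while O3 sits on N4 with a formal negative charge. In the second molecule C6 and C7 are joined by a triple bond, and each of them bears a cyano group.

The product is `N#C[C:7]1=[C:6](C#N)[O:3][N:4](c2ccccc2)[CH2:2]1`. Two bonds form: C2-C7 closes on the carbon side, and O3-C6 closes on the oxygen side. Inside the ring C2-N4 drops to a single bond and C7-C6 drops to a double bond. The whole change, with its labels, is `c1ccc([N+:4](=[CH2:2])[O-:3])cc1.N#C[C:7]#[C:6]C#N>>N#C[C:7]1=[C:6](C#N)[O:3][N:4](c2ccccc2)[CH2:2]1`.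

Three things are open. Does the ring close in one go, or does the path rest somewhere on the way? Where on the path does the transition state lie? And how high is the climb to it?

A word on measures is needed beforehand. Throughout, by bond order is meant the Wiberg bond order in the IAO basis. As for energies, energies are given in electronic energy at B3LYP-D3(BJ)/def2-SVP in the gas phase, unless something else is named, and a barrier is counted from the complex of the two partners.

The question of the path's shape is settled at once by the calculation: the path runs in one stage. There is then a single saddle point to look for, and the walk from the reactant end to the product end can be taken without a stop.

The place to look at near the reactant end is the pair of gaps across which the two molecules face each other, the methylene carbon toward C7 and the oxygen toward C6. In the computed path, at 25% of the stretch of the path in which the bonds change the electronic energy at B3LYP-D3(BJ)/def2-SVP in the gas phase is 5.8 kcal/mol above the complex of the two partners, with C2-C7 at 2.43 Å (bond order 0.17), O3-C6 at 2.22 Å (0.19).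

Where does the top of the path come? Along the same stretch, the transition state comes at 39% of the stretch of the path in which the bonds change. Also, judged by how far the bond changes have come, the transition state is early.

How high is that top? The path's own level yields a barrier of 7.0 kcal/mol in electronic energy above the complex of the two partners at B3LYP-D3(BJ)/def2-SVP in the gas phase. A single-point energy on the same geometries gives a barrier of 8.2 kcal/mol in electronic energy above the complex of the two partners at ωB97M-V/def2-TZVP//B3LYP-D3(BJ)/def2-SVP in the gas phase.

Beyond the saddle point the thing to watch is how each of the two new bonds passes the middle of its own change. For the carbon side, C2-C7 is half changed at 53% of the stretch of the path in which the bonds change. For the oxygen side, O3-C6 is half changed at 62% of that stretch.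

What remains is the product end, where the five atoms are the members of a closed ring. The points of interest there are the two new bonds as ring bonds, and the energy of the ring against the starting complex. According to the calculation, at 97% of the stretch of the path in which the bonds change the electronic energy at B3LYP-D3(BJ)/def2-SVP in the gas phase is 31.0 kcal/mol below the complex of the two partners, with C2-C7 at 1.57 Å (bond order 0.93), O3-C6 at 1.44 Å (0.98).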